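`C=[C:5](C)[NH:2]/[C:6](C)=[N:9]/C`

To make N9-C5 and break C5-N2, start from the reaction as drawn: `C=[C:5](C)[NH:2]/[C:6](C)=[N:9]/C>>[H]/[N:2]=[C:6](\C)[N:9](C)[C:5](=C)C`. A class here gathers steps in which the same bonds change; in this step a carbon-nitrogen bond forms, a carbon-nitrogen bond breaks, a carbon-nitrogen single bond becomes a double bond and a carbon-nitrogen double bond becomes a single bond; its fellow members are steps that start from one molecule, from two public data sets, recomputed here. Of a structure only the changing bonds, and which of them have an atom in common, decide on membership; 9 non-hydrogen atoms is the largest member's size.

The reactant is a single neutral open-chain molecule, an amidine with an alkenyl group on one nitrogen. N2 carries one hydrogen and has single bonds to C5 and C6. C5 is the alkenyl carbon: beside N2 it bears a methyl group and a double bond to a methylene end. C6 bears a methyl group, and it is the carbon that links the two nitrogens, with a single bond to N2 and a double bond to N9. N9 bears a methyl group of its own and, as drawn, has no bond to C5. The alkenyl group has to pass from N2 to N9, across C6. N9-C5 forms and C5-N2 breaks. In the same step C6-N2 rises to a double bond and N9-C6 drops to a single bond. At the saddle point C5, N2, C6 and N9 form a ring of four atoms. The product is an isomer of the reactant, in which N2 bears just its hydrogen beside C6, and N9 bears three carbons: its methyl group, C6 and C5.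

The geometries come from B3LYP-D3(BJ)/def2-SVP; the barriers, electronic energies in the gas phase, count from the minimum at the reactant end of the path. The barrier of this step: 58.5 kcal/mol at M06-2X/def2-TZVP; 56.1 kcal/mol at ωB97M-V/def2-TZVP; the move, -2.4 kcal/mol. Eight of ten of the 83 steps of its class computed alike show a move between -2.7 kcal/mol and -1.2 kcal/mol, with a median of -1.7 kcal/mol: this step lies inside that span. What to allow for on a next step of this class computed alike: 1.0 kcal/mol around the barrier at M06-2X/def2-TZVP with the class's median added, as in eight of ten or more of these steps. This step's own barriers, 58.5 kcal/mol at M06-2X/def2-TZVP and 56.1 kcal/mol at ωB97M-V/def2-TZVP, differ by 2.4 kcal/mol; the sum with the median, 56.8 kcal/mol, is 0.7 kcal/mol off, within the allowance. This step belongs to the 83 steps counted.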